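Start with what the forecaster could see: the structures, the bonds that change and the question asked. It could see no number from the calculation. You have the same view, so look at the step as drawn: `c1(cc2c([nH]cc2)[n:3]c1)C#Cc1c(F)cccc1F.[Br:1][CH2:2]C=C>>c1ccc(F)c(c1F)C#Cc1cc2cc[nH]c2[n+:3]([CH2:2]C=C)c1.[Br-:1]`

The drawing shows a displacement of halide from an alkyl halide by the ring nitrogen of a pyridine-type ring.

What can you read off the drawing? The substrate has a six-membered ring holding N3, fused to a five-membered ring with a nitrogen that bears hydrogen, and an alkyne links this pair of rings to a difluorophenyl ring. In the allyl bromide, C2 carries Br1 and a vinyl group. Compare the two sides and you find that N3-C2 forms and C2-Br1 breaks. Two neutral molecules stand on the left, and a cation and a bromide anion stand on the right.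

What barrier would you forecast from this? The forecaster reasoned that two neutral molecules must give a cation and an anion here, and that only their mutual attraction would hold those charges. It argued that several features should ease the step. The vinyl group should help C2 through overlap of its pi system with the breaking and forming bonds. Bromide should be a good leaving group. N3 should be a fairly strong nucleophile because the fused pyrrole ring would donate electron density into the pyridine ring. The alkynyl group and its difluorophenyl ring should withdraw some density from N3, but the forecaster judged that effect to be modest.

What about the lengths? The forecaster expected C2-Br1 to be stretched well beyond its normal length at the transition state, and it expected N3-C2 to stay clearly longer than the final bond.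

Now turn to the calculation. Behind geometries and energies stands OrbMol v2, a neural network potential. The scale is gas-phase electronic energy, from the separated molecules, except where stated.

How high is the step, then? The computation returns a barrier of 28.7 kcal/mol. The blind forecast of 19.0 kcal/mol for the barrier lies 9.7 kcal/mol under the calculated value. The barrier comes from a single initial conformer.

How far have the two bonds changed at the saddle point? Charges and Wiberg bond orders are from GFN2-xTB. The saddle point carries a bond order of 0.39 for N3-C2 at the transition state and a bond order of 0.43 for C2-Br1.

Next, take the lengths of the forming bond. The product has N3-C2 measuring 1.47 Å at the product end of the path, and the computed saddle point has N3-C2 at 1.92 Å at the transition state. The forecast of 2.02 Å for N3-C2 is 0.10 Å longer than the calculated value.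

And the breaking bond? The reactant has C2-Br1 of length 1.96 Å at the start of the path, and the saddle point shows a C2-Br1 length of 2.56 Å in the transition structure. The guess of 2.48 Å for C2-Br1 is 0.08 Å shorter than the calculated value. The potential stands in for ωB97M-V/def2-TZVPD.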